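Faced with `C[C:8](=[O:3])[C:10](c1ccccn1)=[C:6]=[O:5].CO[C:2]#[CH:4]>>CO[c:2]1[o:3][c:8](C)[c:10](-c2ccccn2)[c:6](=[O:5])[cH:4]1`, the forecaster thought of the central ketene carbon C6 as the place where the alkyne would strike. As drawn, from left to right, this step is a [4+2] cycloaddition of an alpha-oxoketene with an alkyne to a 4H-pyran-4-one. Which atoms come from which molecule? Partner A is `C[C:8](=[O:3])[C:10](=[C:6]=[O:5])c1ccccn1`, which bears O3, O5, C6, C8 and C10, and partner B is `[CH:4]#[C:2]OC`, which bears C2 and C4. Two bonds form, O3-C2 and C6-C4. C10 carries the pyridyl ring and is joined to C8, which carries a methyl group and O3. C2 carries the methoxy group, and C4 carries a hydrogen. The drawn product holds a six-membered ring with one oxygen in it.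

The forecaster reasoned that C6 would be the most electrophilic site of partner A, since the groups on C10 should stabilise negative charge as C6 is attacked. The methoxy group should make C4 the nucleophilic end of partner B, and the oxygen lone pair should stabilise positive charge developing at C2. The forecaster pictured a nucleophilic addition of C4 to C6 in the lead, with closure by O3 onto C2 trailing. The forecaster expected this push-pull pairing to keep the barrier low. The C6-C4 bond should be moderately advanced at the saddle point, while the O3-C2 distance should remain long. The forecaster reasoned that closure of O3-C2 would come largely past the saddle point. The forecaster concluded that the transition state would lie early.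

All of that needs checking, and the first thing to establish is that a saddle point exists. The optimised structure has a single imaginary frequency of 244i cm-1. Does anything stand between the ends of the path, such as an intermediate? The path runs in one stage.

What, then, are the distances? Take C6-C4 to begin with. The calculation places a C6-C4 distance of 2.12 Å at the transition state. The forecast of 2.15 Å for C6-C4 is 0.03 Å longer than the calculated value and counts as a hit. For scale, the path closes with a C6-C4 distance of 1.45 Å at the product end of the path.

Then O3-C2. The saddle point has an O3-C2 distance of 2.63 Å at the transition state. The forecast of 2.75 Å for O3-C2 is 0.12 Å longer than the calculated value and counts as a hit. The finished ring has an O3-C2 distance of 1.34 Å at the product end of the path.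

A distance is only geometry, and the electrons need a measure of their own. Here the charges are IAO charges and the bond orders are of Wiberg's kind, in the IAO basis, at B3LYP-D3(BJ)/def2-SVP. What do the bonds already present look like at the saddle point? Along the chain of partner A stand O3-C8 with a bond order of 1.71 at the transition state, C8-C10 with a bond order of 1.10 and C10-C6 with a bond order of 1.42. The ketene end has C6-O5 with a bond order of 1.96, and partner B has C2-C4 with a bond order of 2.41.

And the two new bonds? The same structure shows C6-C4 with a bond order of 0.30 and O3-C2 with a bond order of 0.02. How far have they come? C6-C4 has covered 27% of the way to its product bond order, and O3-C2 has covered 2% of the way to its product bond order. The two forming bonds have made 14% of their change in bond order on average. How is the motion across the saddle shared out? C6-C4 makes up 94% of the stretching of the two forming bonds in the imaginary mode, and O3-C2 makes up 6% of the stretching of the two forming bonds in the imaginary mode. Now the position of the saddle point along the path. The blind forecast that the transition state would be early holds: the transition state is early.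

Which pair of frontier orbitals stands closer? The gap from the HOMO of partner A to the LUMO of partner B at B3LYP-D3(BJ)/def2-SVP, 7.9 eV, is larger than the gap from the HOMO of partner B to the LUMO of partner A at B3LYP-D3(BJ)/def2-SVP, 4.9 eV.

What remains is the energy, and any figure needs its convention stated: energies are given in electronic energy at ωB97M-V/def2-TZVP//B3LYP-D3(BJ)/def2-SVP in the gas phase, unless something else is named, and a barrier is counted from the complex of the two partners. Where does the path end? Between its two ends the calculation has a reaction energy in electronic energy between the minima at the two ends of the path at ωB97M-V/def2-TZVP//B3LYP-D3(BJ)/def2-SVP in the gas phase that comes to -65.6 kcal/mol.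

What does it cost to reach the saddle point? The account opens with 21.3 kcal/mol of electronic energy to distort partner A into its transition-state shape at B3LYP-D3(BJ)/def2-SVP in the gas phase. Next comes 4.9 kcal/mol of electronic energy to distort partner B into its transition-state shape at B3LYP-D3(BJ)/def2-SVP in the gas phase. Against these stands an electronic interaction energy of -17.7 kcal/mol between the two distorted partners at the transition state at B3LYP-D3(BJ)/def2-SVP in the gas phase. The 21.3 kcal/mol of electronic energy to distort partner A, the 4.9 kcal/mol of electronic energy to distort partner B and the electronic interaction energy of -17.7 kcal/mol between them add up to the barrier of 8.5 kcal/mol in electronic energy above the separated molecules at B3LYP-D3(BJ)/def2-SVP in the gas phase.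

One height is still open, the one above the complex. For this the calculation gives a barrier in electronic energy above the complex of the two partners at ωB97M-V/def2-TZVP//B3LYP-D3(BJ)/def2-SVP in the gas phase that comes to 16.3 kcal/mol. The blind forecast of 12.0 kcal/mol for the barrier in electronic energy above the complex of the two partners at ωB97M-V/def2-TZVP//B3LYP-D3(BJ)/def2-SVP in the gas phase lies 4.3 kcal/mol under the calculated value.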